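In the step `COC(=O)C[N+:7]([CH-:2][CH:6]=[CH2:5])=[CH2:9]>>COC(=O)C[N:7]1[CH:2]=[CH:6][CH2:5][CH2:9]1`, which bonds change between the labelled atoms, and how high is its barrier? C9-C5 has to be made, and it is the one bond that forms; no bond breaks. N7-C9 drops to a single bond, C6-C5 drops to a single bond, and C2-C6 rises to a double bond. The step drawn here, read from left to right, is a 1,5-electrocyclisation of a C-vinyl azomethine ylide. The reactant holds an open chain of five heavy atoms: C9, N7, C2, C6 and C5. N7 carries the formal positive charge and is double-bonded to C9, a terminal methylene. C2 bears one hydrogen, carries the formal negative charge and is singly bonded to N7 and to C6. C6 also bears one hydrogen and is double-bonded to C5, the second terminal methylene. The two ends of the chain, C9 and C5, are the atoms that meet. N7 has a third substituent outside this chain: a methylene group leading to the carbonyl carbon of a methyl ester. That substituent is drawn unchanged on both sides of the arrow, and none of its bonds stands among those that change. No hydrogen moves: C2 and C6 hold one hydrogen each on both sides, C5 and C9 two each. The product is uncharged and holds a new five-membered ring of N7, C2, C6, C5 and C9, closed by C9-C5. C5 and C9 are now ring methylenes, C2 and C6 carry the ring's one double bond, and N7 is a ring nitrogen that keeps the ester-bearing methylene. Barriers from the reactant at its lowest located minimum, in electronic energy, in the gas phase, on geometries optimised at B3LYP-D3(BJ)/def2-SVP. From B3LYP/def2-SVP to B3LYP-D3(BJ)/def2-SVP this step's barrier goes from 11.9 kcal/mol to 10.8 kcal/mol: by -1.1 kcal/mol. That move has a median of -0.5 kcal/mol in its class (93 steps computed alike) and runs from -1.0 kcal/mol to +0.1 kcal/mol in eight of ten: this step lies under the lower end of that span. The class's median move, -0.5 kcal/mol, is small: what counts on a next step of this class computed alike is the allowance: the barrier at B3LYP/def2-SVP with the median added came within 0.6 kcal/mol of the barrier at B3LYP-D3(BJ)/def2-SVP in eight of ten or more of these steps. On this step itself 11.9 kcal/mol with the median added gives 11.4 kcal/mol, 0.6 kcal/mol from the 10.8 kcal/mol at B3LYP-D3(BJ)/def2-SVP: within that allowance; that allowance is the span's longer side: a step can lie beyond the nearer end of the span and within the allowance; taken as it is, the barrier at B3LYP/def2-SVP misses that at B3LYP-D3(BJ)/def2-SVP by 1.1 kcal/mol; this step is itself among the 93 steps counted.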